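Which groups sit on the reacting atoms of `N[C@@H:4]([NH:8]O)[CH2:2][OH:3]>>N[C@H:4]([OH:3])[CH2:2][NH:8]O`? C4 is a methine carbon bearing an amino group, one hydrogen and N8, the nitrogen of a hydroxyamino group; its neighbour C2 is a methylene carbon bearing O3, the oxygen of a hydroxyl group. In this step a carbon-nitrogen bond forms, a carbon-oxygen bond forms, a carbon-nitrogen bond breaks and a carbon-oxygen bond breaks; the steps of its class, steps that start from one molecule, taken from two public data sets and computed anew, all share this pattern of bonds between the same elements. In the steps of one class the same bonds change and the same ones share an atom; the members have at most 10 non-hydrogen atoms.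

What kind of molecule is the reactant? It is an open chain of two carbons, with both nitrogens on one end and a hydroxyl group on the other. N8 carries one hydrogen and a hydroxyl group of its own, whose oxygen is no reacting atom.

Which bonds change, and between which atoms? Two bonds break: C4-N8 and C2-O3. Two bonds form: C2-N8 and C4-O3. Each of the two heteroatoms N8 and O3 gives up one carbon of the chain and bonds to the other.

What is new in the product `N[C@H:4]([OH:3])[CH2:2][NH:8]O`? C4 now bears O3 as a hydroxyl group beside its amino group, and C2 now bears N8 with its hydroxyl group.

What shape do the reacting atoms take at the saddle point? There C2, O3, C4 and N8 form a ring of four atoms.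

Barriers from the minimum at the reactant end of the path, in electronic energy, in the gas phase, on geometries optimised at B3LYP-D3(BJ)/def2-SVP.

This step's barrier is 86.6 kcal/mol at B3LYP/def2-SVP and 86.3 kcal/mol at B3LYP-D3(BJ)/def2-SVP: it moves by -0.3 kcal/mol. Eight of ten of the 107 steps of its class computed alike show a move between -0.8 kcal/mol and +0.3 kcal/mol, with a median of -0.2 kcal/mol: this step lies inside that span. In the median the class hardly moves, by -0.2 kcal/mol: what matters is the allowance; take the barrier at B3LYP/def2-SVP of a next step computed alike and add the median of its class; the barrier at B3LYP-D3(BJ)/def2-SVP should lie within 0.6 kcal/mol of that: the sum lay that near in eight of ten or more of the steps counted. This step's own two misses: 0.3 kcal/mol with nothing added, 0.1 kcal/mol with the median added (86.4 kcal/mol against 86.3 kcal/mol); the second is within the allowance. The 107 steps counted include this step.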